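How high is the barrier for the step `C(/CC(=C)/C=C/C1C(C)(CCCC=1C)C)=C\[CH:1]=[CH:5]/C(=O)O.o1[cH:9][cH:3][cH:8][cH:4]1>>[CH:3]1=[CH:8][C@@H:4]2O[C@H:9]1[C@H:1]([C@H:5]2C(O)=O)/C=C/CC(=C)/C=C/C1=C(C)CCCC1(C)C`, and how long are the two new bonds at its transition state?

Let me answer with a forecast, and then with the calculation. The forecaster thought that furan would act as the four-carbon diene through C9 and C4, and that the C1-C5 double bond would act as the two-carbon partner. The forecaster was given the drawings, the changing bonds, the method and the questions, but no number.

Take the barrier of your question. The forecaster expected furan to be a poor diene because it would have to give up its aromatic stabilization. The forecaster judged the alkene to be only moderately activated by its single acid group. It reasoned that the vinyl substituent on C1 would lose its conjugation with the double bond in the reaction. The cis arrangement should twist the acid group somewhat out of conjugation and should weaken the activation further. The forecaster concluded that all of this would push the barrier up.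

Now the two new bonds. The forecaster reasoned that the acid group would polarize the double bond and make C1 the electrophilic end. It expected the electron-rich furan carbon C9 to attack there. It thought that negative charge on C5 would be delocalized into the acid group. The forecaster thought that the vinyl group at C1 would moderate this preference and leave it in place. It therefore expected C1-C9 to be the shorter forming bond and C5-C4 to be clearly the longer one.

Let us turn to the drawing itself. C1-C9 and C5-C4 are the two bonds that form. In the product, C9 and C4 are both bonded to the oxygen, the acid group stands on C5, and C3-C8 is a double bond. C1-C5, C9-C3 and C8-C4 are single bonds there.

In kind, the step is a Diels-Alder reaction.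

The origin of the geometries and energies is OrbMol v2 (a neural network potential). The potential was built to copy ωB97M-V with def2-TZVPD. Energies and geometries both include a correction from a small network taught on like steps at the potential's target DFT level.

Barriers count from the partners' complex, in gas-phase electronic energy.

For the balance of the step, the calculation finds a reaction energy that comes to -0.1 kcal/mol between the two end minima. On height, the transition state of this step carries a barrier that comes to 28.3 kcal/mol. The blind guess of 25.0 kcal/mol for the barrier proved 3.3 kcal/mol too low. A single conformer and arrangement of the partners was followed, and a lower one is not ruled out.

Next we can look inside the transition state, bond by bond. Charges and Wiberg bond orders come from GFN2-xTB. The alkene of the substrate shows a C1-C5 bond order of 1.35 in the transition state. The furan ring shows a C9-C3 bond order of 1.27, a C3-C8 bond order of 1.57 and a C8-C4 bond order of 1.30. The two new bonds show a C1-C9 bond order of 0.42 and a C5-C4 bond order of 0.33.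

That brings us to the lengths you asked about. The product has C1-C9 of length 1.57 Å at the product end and a C5-C4 distance of 1.57 Å at the path's end. The transition state has C1-C9 at 2.03 Å. The forecast of 2.05 Å for C1-C9 proved 0.02 Å too long. C5-C4 at the transition state, 2.16 Å, is longer than C1-C9, 2.03 Å. The blind guess of 2.42 Å for C5-C4 in the transition structure ended up 0.26 Å too long. The carbonyl group on the alkene lies away from the diene (exo), and the other approach is not told here.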